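`c1coc([C:5](=[O:4])[SiH3:3])n1>>c1coc([C:5][O:4][SiH3:3])n1`

`COC[C:5](=[O:4])[SiH3:3]>>COC[C:5][O:4][SiH3:3]`

Read from left to right, both reactions drawn here are of one class: each is a 1,2-shift of silicon from carbon to oxygen in an acylsilane.

The oxazol-2-yl member and the methoxymethyl member share one reacting core: a carbonyl carbon, C5, double-bonded to the oxygen O4 and single-bonded to a silyl group whose silicon, Si3, bears three hydrogens. In each reaction the Si3-C5 bond breaks, the new Si3-O4 bond forms, and C5-O4 drops to a single bond. The one group that differs is the third substituent on the carbonyl carbon. It sits directly on C5, one of the two atoms of the bond that breaks. In the oxazol-2-yl member this group is an oxazole, a ring of five atoms, attached through the ring carbon that stands between its oxygen and its nitrogen. In the methoxymethyl member it is an open chain: a methylene carbon bearing a methoxy group. Each product is a carbene: C5 keeps two bonds, one to O4 and one to the group that differs, and O4 carries the silyl group.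

Either member's barrier starts from the reactant at its lowest located minimum; no structure is optimised anew for either level: the geometries are those of B3LYP-D3(BJ)/def2-SVP; at 1.0 kcal/mol or less a gap counts as too close to call; the barriers are given in electronic energy, in the gas phase.

The oxazol-2-yl member's barrier stands at 39.4 kcal/mol and the methoxymethyl member's at 39.7 kcal/mol at B3LYP-D3(BJ)/def2-SVP: 0.3 kcal/mol apart, and so too close to call.

For the oxazol-2-yl member the barrier at ωB97M-V/def2-TZVP is 33.5 kcal/mol, for the methoxymethyl member it is 32.2 kcal/mol; the methoxymethyl member's is the lower by 1.3 kcal/mol.

The oxazol-2-yl member's barrier moves by -5.9 kcal/mol from B3LYP-D3(BJ)/def2-SVP to ωB97M-V/def2-TZVP, the methoxymethyl member's by -7.5 kcal/mol; with its sign, as the methoxymethyl member's barrier less the oxazol-2-yl member's, the gap reads +0.3 kcal/mol and then -1.3 kcal/mol: a move of 1.6 kcal/mol.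

Across 98 counted pairs of 80 reactions in this class, the same change of level moves a barrier by 6.8 kcal/mol in the median and a pair's gap by 0.5 kcal/mol, sizes without sign; eight of ten gaps move by 1.0 kcal/mol or less; among the 60 pairs with a called gap at B3LYP-D3(BJ)/def2-SVP the order is the same at ωB97M-V/def2-TZVP for 54, the other way round for none and too close to call for 6; this pair is one of those counted.

Should a further pair of this class come up, the gap at B3LYP-D3(BJ)/def2-SVP stands for the gap at ωB97M-V/def2-TZVP, give or take 1.0 kcal/mol in eight cases of ten; a barrier by itself moves by 6.8 kcal/mol in the median, at least twice as far as a gap (0.5 kcal/mol); the 1.0 kcal/mol comes from the spread of the gaps' moves and says nothing of the error of either level.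

For this pair the gap's move is 1.6 kcal/mol: beyond the 1.0 kcal/mol that covers eight cases of ten; too close to call at B3LYP-D3(BJ)/def2-SVP, the pair's order is called at ωB97M-V/def2-TZVP: the methoxymethyl member has the lower barrier.

How often such an estimate holds was counted on some computed cases of the class; for further cases it may hold less often.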